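The reactant side shows one chain: a nitroso group and an imine nitrogen with its hydrogen sit on the same carbon, and that carbon also carries a vinyl group ending in a hydroxyl.

`[H]/N=[C:8]([N:1]=[O:3])/[CH:9]=C/O>>[NH+]#[C:8][N:1]([O-:3])/[CH:9]=C/O`

On the product side the vinyl group stands on the nitroso nitrogen, whose oxygen is drawn as an oxide, and the former imine carbon is drawn with a triple bond to a protonated nitrogen. C9-N1 forms and C8-C9 breaks.

Bond by bond, the Wiberg order (IAO basis, at B3LYP-D3(BJ)/def2-SVP) at the reactant end of the path, then at the transition state, then at the product end: C9-N1 0.02, 0.73, 0.98; C8-C9 1.11, 0.53, 0.02; C8-N1 0.98, 1.25, 1.40; N1-O3 1.89, 1.27, 1.25.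

C9-N1 joins the vinyl carbon to the nitroso nitrogen, and C8-C9 is the link of that vinyl carbon to the imine carbon; in the calculation, of the bonds that form or break, C9-N1, which forms, has come furthest at the transition state, 74% of its change in bond order, and C8-C9, which breaks, least, 53%.

In the mode that belongs to the single imaginary frequency of 514i cm-1 at the transition state, C8-C9 has the largest share of the stretching of the two forming and breaking bonds: 69%.

In e, and once more in the order reactant end of the path, transition state, product end, the labelled atoms bear these IAO charges, at B3LYP-D3(BJ)/def2-SVP: C8 0.22, 0.28, 0.15; C9 -0.28, -0.15, -0.16; N1 0.06, 0.11, 0.24; O3 -0.23, -0.48, -0.49.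

O3 is the nitroso oxygen, bonded to N1 alone and drawn with a negative formal charge in the product; on the way to the transition state O3 has become more negative by 0.25 e: the largest such shift among the labelled atoms.

C9 is the vinyl carbon that migrates, with the hydroxyl-bearing carbon as its other neighbour in the chain; on the way to the transition state C9 has become more positive by 0.13 e: the largest such shift among the labelled atoms.

Added up over the changing bonds that end at one atom, the Wiberg orders at the reactant end of the path, at the transition state and at the product end come to: C9 (C9-N1 and C8-C9): 1.13, 1.26, 1.00, highest at the transition state.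

For this migration of the vinyl group from carbon to nitrogen the calculation gives a 63.9 kcal/mol barrier in electronic energy above the minimum at the reactant end of the path at ωB97M-V/def2-TZVP//B3LYP-D3(BJ)/def2-SVP in the gas phase.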